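Start with what sits on the reacting atoms, and keep your eye on the labels as you read this reaction: `C[C:4](=O)[N:2](C)/[C:1](C)=[N:7]/c1cccc(Cl)c1>>C[C:4](=O)[N:7](c1cccc(Cl)c1)/[C:1](C)=[N:2]/C`. As drawn, from left to right, this step is a 1,3-shift of an acyl group between the two nitrogens of an amidine.

What does the left-hand molecule hold? Its central carbon, C1, carries a methyl group and two nitrogens: N2 by a single bond and N7 by a double bond. N2 has three neighbours: C1, a methyl group and C4. And what is C4? It is the carbonyl carbon of an acetyl group, so it bears an oxygen by a double bond and a methyl group of its own. N7 has two neighbours: C1 and a phenyl ring, and that ring carries a chlorine at a meta position.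

Now trace the chain C4, N2, C1, N7 in the reactant. C4 stands at one end and N7 at the other, and these two atoms share no bond as drawn. Which bonds change along this chain? All of its links, and one new link closes it: C4-N2 breaks and C4-N7 forms. Between the two nitrogens, N2-C1 rises to a double bond and C1-N7 drops to a single bond. What stays untouched? The oxygen on C4, the methyl groups and the chlorine-bearing ring all keep their places on their own atoms.

What is new on the right? N7 now bears the acetyl group beside its ring and C1, while N2 bears its methyl group and a double bond to C1.

Electronic energies in the gas phase, barriers from the reactant at its lowest located minimum; both levels on geometries from B3LYP-D3(BJ)/def2-SVP. At M06-2X/def2-TZVP this step's barrier is 32.7 kcal/mol, at ωB97M-V/def2-TZVP 31.4 kcal/mol: a move by -1.3 kcal/mol. For that change the class's median is -1.7 kcal/mol over 49 steps computed alike; eight of ten lie between -2.0 kcal/mol and -1.3 kcal/mol; this step lies at the upper edge of that span. A next step of this class computed alike: its barrier at M06-2X/def2-TZVP plus the class's median, give or take 0.4 kcal/mol, is what to expect at ωB97M-V/def2-TZVP: it held in eight of ten or more of these steps. On this step itself 32.7 kcal/mol with the median added gives 31.0 kcal/mol, 0.4 kcal/mol from the 31.4 kcal/mol at ωB97M-V/def2-TZVP: within that allowance; without the median added the miss is 1.3 kcal/mol; this step is one of the 49 steps counted.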